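`[CH2:8]=[N+:6]=[N-:4].CCOC(=O)C[C:7]#[CH:1]>>CCOC(=O)C[C:7]1=[CH:1][CH2:8][N:6]=[N:4]1`

`[CH2:8]=[N+:6]=[N-:4].Clc1ccccc1C[C:7]#[CH:1]>>Clc1ccccc1C[C:7]1=[CH:1][CH2:8][N:6]=[N:4]1`

As drawn, from left to right, either reaction is a 1,3-dipolar cycloaddition of a diazo compound to an alkyne.

The ethoxycarbonyl member and the 2-chlorophenyl member share every atom that reacts. Each starts from diazomethane, a chain of three atoms in which the methylene carbon C8 is double-bonded to N6, which bears a formal plus charge, and N6 is double-bonded to N4, which bears a formal minus charge. Each alkyne is terminal: C1 carries a hydrogen, C7 carries a methylene, and C1-C7 is the triple bond. Two new bonds form in both reactions, C8-C1 and N4-C7. C8-N6 drops to a single bond, and C1-C7 drops to a double bond. No atom is lost from either partner, and the formal charges are gone in the products. The one change sits on the methylene attached to C7. In the ethoxycarbonyl member, that methylene carries an ethyl ester group through its carbonyl carbon. In the 2-chlorophenyl member, it carries a benzene ring with chlorine ortho to the point of attachment. Either group is separated from C7 by that methylene and stays outside the new ring. Each product has a five-membered ring of C7, C1, C8, N6 and N4, with the substituted methylene on C7.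

The numbers compared are electronic energies in the gas phase; one set of geometries, from B3LYP-D3(BJ)/def2-SVP, serves both levels; which barrier is the lower is said only for gaps over 1.0 kcal/mol; both members' barriers are counted from the separated molecules.

At B3LYP/def2-SVP, the ethoxycarbonyl member has a barrier of 17.8 kcal/mol and the 2-chlorophenyl member one of 18.9 kcal/mol; the ethoxycarbonyl member's is the lower by 1.1 kcal/mol.

For the ethoxycarbonyl member the barrier at B3LYP-D3(BJ)/def2-SVP is 12.9 kcal/mol, for the 2-chlorophenyl member it is 13.9 kcal/mol; with 1.0 kcal/mol between the two, the barriers are too close to call.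

Set against B3LYP/def2-SVP, B3LYP-D3(BJ)/def2-SVP moves the ethoxycarbonyl member's barrier by -4.9 kcal/mol and the 2-chlorophenyl member's by -5.0 kcal/mol; with its sign, as the 2-chlorophenyl member's barrier less the ethoxycarbonyl member's, the gap reads +1.1 kcal/mol and then +1.0 kcal/mol: a move of 0.1 kcal/mol.

Among 327 counted pairs that 313 reactions of the class form, the median size of a barrier's move is 6.9 kcal/mol, that of a gap's move 0.7 kcal/mol; 1.8 kcal/mol or less holds for eight of ten gaps; of the 238 pairs whose gap is called at B3LYP/def2-SVP, the order is kept at B3LYP-D3(BJ)/def2-SVP by 184, turned round by 11 and too close to call for 43; this pair is one of those counted.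

As for a further pair of this class, the gap at B3LYP-D3(BJ)/def2-SVP is estimated as the gap at B3LYP/def2-SVP, plus or minus 1.8 kcal/mol in eight cases of ten; a barrier by itself moves by 6.9 kcal/mol in the median, at least twice as far as a gap (0.7 kcal/mol); these numbers leave aside how near either level comes to the truth.

With 0.1 kcal/mol, the move of this pair's gap lies within the 1.8 kcal/mol that eight of ten keep; the order of the two is called at B3LYP/def2-SVP and too close to call at B3LYP-D3(BJ)/def2-SVP.

How often such an estimate holds was counted on some computed cases of the class; for further cases it may hold less often.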